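One group is all that differs between the two structures: a methoxymethyl group in the methoxymethyl member, `CCOC1(CCOC)N=N1`, and a cyclobutyl group in the cyclobutyl member, `CCOC1(CC2CCC2)N=N1`. Each molecule holds a three-membered ring of one carbon and two nitrogens. That ring carbon also bears an ethoxy group and a methylene, and the varied group hangs on this methylene.

Where does the change sit relative to the reacting atoms? The labelled reaction of the methoxymethyl member is `CC[O:7][C@@:4]1(CCOC)[N:6]=[N:8]1>>CC[O:7][C:4]CCOC.[N:6]#[N:8]`. C4 is the ring carbon, N6 and N8 are the two ring nitrogens, and O7 is the ethoxy oxygen on C4. C4-N6 breaks and C4-N8 breaks in the same step. The two nitrogens leave as `N#N`, and C4 remains bonded to O7 and the methylene, as in `CC[O:7][C:4]CCOC`; the cyclobutyl member ends in the same way at `CC[O:7][C:4]CC1CCC1`. The varied group is attached to the methylene, with that one carbon between it and C4, and no bond of the varied group breaks or forms.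

What does a change at that remove do to the barrier, and does it reach both carbon-nitrogen bonds alike? Here the level is ωB97M-V/def2-TZVP//B3LYP-D3(BJ)/def2-SVP in the gas phase, energies are told in electronic energy and a barrier is measured from the reactant at its lowest located minimum, save where something else is named. In the calculation, going from the methoxymethyl member to the cyclobutyl member lowers the barrier in electronic energy above the reactant at its lowest located minimum at ωB97M-V/def2-TZVP//B3LYP-D3(BJ)/def2-SVP in the gas phase by 1.8 kcal/mol, from 31.8 kcal/mol to 30.0 kcal/mol. And at the level that supplied the geometries? The barrier in electronic energy above the reactant at its lowest located minimum at B3LYP-D3(BJ)/def2-SVP in the gas phase for the methoxymethyl member, 28.7 kcal/mol, and that for the cyclobutyl member, 28.3 kcal/mol, are about the same.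

The transition states come next, with the atoms that react. Charges are IAO charges and bond orders are Wiberg bond orders in the IAO basis, at B3LYP-D3(BJ)/def2-SVP. How long is C4-N6 at each saddle point? C4-N6 at the transition state of the methoxymethyl member, 2.05 Å, is longer than that bond at the transition state of the cyclobutyl member, 1.72 Å. And C4-N8? C4-N8 at the transition state of the cyclobutyl member, 2.02 Å, is longer than that bond at the transition state of the methoxymethyl member, 1.74 Å. Where on the path do these two saddle points stand? The transition state is early in both members.

Where does the step end, with the nitrogen molecule gone? The methoxymethyl member comes to a reaction energy for the methoxymethyl member of -0.5 kcal/mol in electronic energy between the separate, relaxed molecules of the two sides at ωB97M-V/def2-TZVP//B3LYP-D3(BJ)/def2-SVP in the gas phase. The cyclobutyl member comes to a reaction energy for the cyclobutyl member of -1.5 kcal/mol in electronic energy between the separate, relaxed molecules of the two sides at ωB97M-V/def2-TZVP//B3LYP-D3(BJ)/def2-SVP in the gas phase.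

What charge sits on C4, the carbon that parts from both nitrogens? The charge on C4 at the transition state of the methoxymethyl member, 0.15 e, and that at the transition state of the cyclobutyl member, 0.16 e, are about the same. And on the nitrogens, taken one at a time? The charge on N6 at the transition state of the methoxymethyl member, -0.15 e, is more negative than that at the transition state of the cyclobutyl member, -0.03 e. For the other nitrogen, the charge on N8 at the transition state of the methoxymethyl member, -0.03 e, is more positive than that at the transition state of the cyclobutyl member, -0.13 e.

Does the charge on N8 at the transition state go along with the barrier in this pair?

In this pair the lower barrier in electronic energy above the reactant at its lowest located minimum at ωB97M-V/def2-TZVP//B3LYP-D3(BJ)/def2-SVP in the gas phase goes with the more negative charge on N8 at the transition state.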